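Here is my reaction, `N#CC[N:5]=[N+:3]=[N-:9].COC(=O)[C:4]#[C:1]C(F)(F)F>>COC(=O)[c:4]1[n:5](CC#N)[n:3][n:9][c:1]1C(F)(F)F`: which bonds have to change, and how high is the barrier?

Two bonds have to be made, N5-C4 and N9-C1, and no bond breaks. Let us go through the drawing patiently, one molecule at a time. The azide on the left is a chain of three nitrogens. N5 carries the cyanomethyl group, N3 is the middle atom with the formal plus charge, and N9 is the free end with the formal minus charge. The alkyne holds a carbon-carbon triple bond, C4-C1. C4 carries the ester group and C1 carries the trifluoromethyl group. The labels fix the pairing: N5, the substituted nitrogen, goes to C4, the carbon with the ester group, and N9, the free end, goes to C1, the carbon with the trifluoromethyl group.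

Now count neighbours. N5 has two in the azide, N3 and the methylene carbon, and three in the product, where C4 joins them. N9 has one on the left, N3, and two on the right, N3 and C1. C4 and C1 each have two neighbours in the alkyne and three in the product.

The drawn product holds a five-membered ring, three nitrogens in a row closed by two carbons. Going round it, the sequence is C4, N5, N3, N9, C1 and back to C4. The formal charges of the azide are gone from the drawing on the right. C4-C1 starts as a triple bond and ends as a ring bond, and N5-N3 and N3-N9 start as double bonds and end as ring bonds. Each stays a bond between the same two atoms, so none counts as broken. The cyano group and the ester group carry no labels, and their bonds stay as drawn.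

Each number in a solvent rests on single points at the gas-phase geometries, in electronic energy at B3LYP-D3(BJ)/def2-SVP, and is set against the gas phase; the barrier is counted from the complex of the two partners; up to 0.5 kcal/mol counts as about the same. The calculation gives this step a barrier of 17.3 kcal/mol in the gas phase. With the conductor-like model, acetonitrile lowers the barrier by 0.5 kcal/mol; toluene lowers it by 0.2 kcal/mol: both count as about the same as in the gas phase. With SMD, acetonitrile lowers the barrier by 1.0 kcal/mol; toluene lowers it by 0.7 kcal/mol. For each solvent the two continuum models, the conductor-like one and SMD, give barriers within 0.5 kcal/mol of each other. The charges are IAO charges. The labelled atoms are N5, N3 and N9 of the azide and C4 and C1 of the alkyne as drawn: N5-C4 and N9-C1 form at them, and N5-N3, N3-N9 and C4-C1 change their bond order. The labelled atoms bear 0.21 e less charge, whatever its sign, at the transition state than at the reactant end of the path. Take 100 steps computed alike whose labelled atoms bear over 0.10 e less charge, signs aside, at the transition state: acetonitrile in the conductor-like model lowers the barrier in 31 of them, leaves it about the same in 35 and raises it in 34; this step is among the 35 with about the same barrier; in SMD acetonitrile lowers this step's barrier.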